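How high is the barrier of the step `C/[N:6]=[C:4](\c1ccncc1)[O:5][C:3](C)=O>>C[N:6]([C:4](c1ccncc1)=[O:5])[C:3](C)=O`, and what do the changing bonds look like at its transition state?

The forecaster's first thought on seeing the structures was that the acetyl carbon C3 would have to travel from O5 to N6 inside one molecule. The forecaster reasoned that one carbon between the two heteroatoms would leave a single reasonable route, a concerted passage through a cyclic transition state holding N6, C4, O5 and C3. The step drawn here, read from left to right, is a Mumm rearrangement.

As drawn, the reactant has a double bond between N6 and C4, a methyl group on N6 and a pyridine ring on C4. O5 links C4 to the acetyl group. In the product, N6 carries the methyl group, the acetyl group and the carbonyl group that bears the pyridine ring. N6-C3 forms and O5-C3 breaks in the same step, while C4-O5 rises to a double bond and C4-N6 drops to a single bond.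

The forecaster expected the product to lie lower, with two carbonyl groups on nitrogen. It reasoned that the kinetic price would be poor overlap between the nitrogen lone pair and the acetyl carbonyl across the ring. The pyridine ring on C4 should weaken the donor power of N6 a little, and it should also stabilize the negative charge developing on O5. The acetyl carbonyl should be a reasonably good electrophile. The forecaster judged that these points together would set the height of the barrier, with no help from a second molecule.

For the geometry, the forecaster expected an exchange near the midpoint of the path. It reasoned that N6-C3 would be partly made and O5-C3 considerably stretched. It also reasoned that N6-C3 should be the shorter of the two because nitrogen would be the stronger nucleophile and the product would lie lower, but the second reason is mistaken, since by Hammond's postulate a lower product points to an earlier transition state with a longer forming bond. The forecaster concluded that the transition state would be central.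

The height of the barrier is the first thing to settle. What follows is electronic energy at ωB97X-D/def2-SVP on geometries from B3LYP-D3(BJ)/def2-SVP in the gas phase wherever nothing else is named, with each barrier counted from the reactant at its lowest located minimum. The calculation gives a 19.4 kcal/mol barrier in electronic energy above the reactant at its lowest located minimum at ωB97X-D/def2-SVP//B3LYP-D3(BJ)/def2-SVP in the gas phase. The blind forecast of 28.0 kcal/mol for the barrier in electronic energy above the reactant at its lowest located minimum at ωB97X-D/def2-SVP//B3LYP-D3(BJ)/def2-SVP in the gas phase came out 8.6 kcal/mol too high. The two sides of the step are separated by a reaction energy in electronic energy between the separate, relaxed molecules of the two sides at ωB97X-D/def2-SVP//B3LYP-D3(BJ)/def2-SVP in the gas phase that comes to -19.3 kcal/mol.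

The geometry comes next, beginning with the bond that breaks. The path opens with an O5-C3 distance of 1.39 Å at the reactant end of the path. The breaking bond then shows an O5-C3 distance of 1.75 Å at the transition state. The forecast of 1.95 Å for O5-C3 came out 0.20 Å too long. For the forming bond, the optimised structure has an N6-C3 distance of 1.91 Å. The forecast of 1.85 Å for N6-C3 came out 0.06 Å too short, which counts as a hit. The guess that N6-C3 would be shorter than O5-C3 at the transition state did not hold. The path closes with an N6-C3 distance of 1.42 Å at the product end of the path.

Distances alone leave open how the bonds share the change, and bond orders speak to that. The charges are IAO charges and the bond orders are of Wiberg's kind, in the IAO basis, at B3LYP-D3(BJ)/def2-SVP. The two bonds drawn as forming and breaking carry an N6-C3 bond order of 0.41 at the transition state and an O5-C3 bond order of 0.48. The bonds of C4 to its two heteroatoms carry a C4-O5 bond order of 1.27 and a C4-N6 bond order of 1.55. Measured against the ends of the path, N6-C3 has covered 38% of the way to its product bond order, and O5-C3 has covered 50% of the way to its product bond order. The two forming and breaking bonds have made 44% of their change in bond order on average, and the calculation has a synchronicity of 0.86 at the transition state. On the look of the transition state, the blind forecast that the transition state would be central holds: this is a central transition state.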